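Every atom keeps its partners on both sides of this step, and both ends carry one drawing: `c1cc2n[nH]cc2c(Oc2c[c:2]([CH3:6])[c:9](-[c:1]3[c:5]([CH3:3])ncn[c:10]3[CH3:7])[cH:4]c2)n1`. On the board we mark the moving part, C9-C1, which joins a benzene ring to a pyrimidine ring. No bond forms or breaks: this is the passage of two joined aromatic rings through one plane. We also sketch the oxygen bridge that runs from the benzene ring out to a fused pair of rings. The neural network potential OrbMol v2 provided both geometries and energies.

The forecaster, given only the drawing and the motion, first counted the groups beside the moving bond and found methyls on C2, C5 and C10, with only a hydrogen on C4. With both sides of the pyrimidine blocked, the start seemed likely to sit almost square, as the contact between those methyls outweighed any conjugation across the bond, though the hydrogen on C4 might leave the rings a little short of that. To cross the plane, the methyl on C2 had to slide past one pyrimidine methyl while H4 slid past the other, and the forecaster took the methyl-against-methyl contact as the main cost and the hydrogen-against-methyl contact as a substantial second one. Those contacts came together, so the barrier was placed clearly above that of a biaryl with fewer flanking methyls and well below that of one blocked at every flanking position. Relief was expected from bending the central bond outward, splaying the methyls, stretching the bond and puckering both rings, and the ring nitrogens beside C5 and C10 seemed to make the pyrimidine a little softer. The distant aryloxy group was judged to have almost no effect beyond adjusting its own orientation.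

We return to the board with the calculation in hand. Around C9-C1, C10 bears a methyl group, C5 bears a methyl group, C2 bears a methyl group and C4 bears a hydrogen. In the flat form C2 lines up with C5, and C4 with C10. The twist of one ring against the other is about 90° in the starting form, 12° at the top of the barrier and about 90° in the final form; the guess for the twist at the start, 87°, lay about 3° too narrow. Now we redraw the crossing itself and write distances on it. Where C2 passes C5, the nearest approach is H6···H3 at 1.99 Å. Where C4 passes C10, H4···H7 closes to 2.09 Å at the top of the barrier. The torsion angle C2-C9-C1-C10 measures 171° at the top of the barrier. At the top of the barrier C9-C1 measures 1.50 Å; it is 1.49 Å in the starting form and 1.49 Å in the final form. The angle C9-C1-C10 moves from 122° through 120° at the top of the barrier to 121°. The potential was fitted to ωB97M-V/def2-TZVPD. We turn next to the energy column. The measure is gas-phase electronic energy, from the first minimum. The calculation gives a barrier of 32.4 kcal/mol. The barrier comes from a single starting conformer. End minus start is 0.1 kcal/mol, too little to call one the lower. The forecast of 23.0 kcal/mol for the barrier turned out 9.4 kcal/mol too low. A turn in the opposite sense is equivalent in the drawing, as one ring is symmetric about the axis, and was not computed.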